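The bonds to be made in `Clc1cccc([N:5]=[N+:4]=[N-:9])c1.FC(F)(F)OC[C:7]#[CH:8]>>FC(F)(F)OC[c:7]1[n:9][n:4][n:5](-c2cccc(Cl)c2)[cH:8]1` are N5-C8 and N9-C7, and no bond is drawn as breaking. N5 is the nitrogen that carries the aryl ring of the azide `[N-:9]=[N+:4]=[N:5]c1cccc(Cl)c1`, N9 is the terminal nitrogen, C8 is the terminal alkyne carbon with its hydrogen, and C7 is the inner alkyne carbon. The product `FC(F)(F)OC[c:7]1[cH:8][n:5](-c2cccc(Cl)c2)[n:4][n:9]1` holds a five-membered ring of three nitrogens and two carbons. The two reactions share this azide and differ in one group on the alkyne partner. In `[CH:8]#[C:7]COC(F)(F)F` the methylene carbon on C7 carries the trifluoromethoxy group; in `[CH:8]#[C:7]CC(F)F` the same methylene carbon carries the difluoromethyl group. The changed group stands on no atom that gains a bond but on an atom next to one: the methylene carbon lies between it and C7. How high is the barrier in each member, and what does a change at this distance from the reacting atoms do to it? Does it leave a mark on N9-C7, the bond at the alkyne carbon nearest to the group, on N5-C8, or on neither? Unless the sentence names something else, read every energy as electronic energy at ωB97M-V/def2-TZVP on geometries from B3LYP-D3(BJ)/def2-SVP in the gas phase and every barrier as measured from the separated molecules. In the calculation, from the trifluoromethoxy member to the difluoromethyl member the barrier in electronic energy above the separated molecules at ωB97M-V/def2-TZVP//B3LYP-D3(BJ)/def2-SVP in the gas phase goes up by 1.9 kcal/mol, from 18.0 kcal/mol to 19.9 kcal/mol.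

Now the transition state of each member, bond by bond. By bond order is meant the Wiberg bond order in the IAO basis, by charge the IAO charge, at B3LYP-D3(BJ)/def2-SVP. How far has N9-C7 come, set against N5-C8? N9-C7 and N5-C8 are about equally far along at the transition state of the difluoromethyl member, and at the transition state of the trifluoromethoxy member, N5-C8 and N9-C7 are about equally far along. As to position on the path, the transition state is early in both members. Across the pair, the two members are about the same in the mean share of their change in bond order that the two forming bonds have made, the charge on N5, the charge on N9, the charge on C8 and the synchronicity, all at the transition state. The atom left to look at is C7, the alkyne carbon that carries the methylene group. The charge on C7 at the transition state of the trifluoromethoxy member, -0.06 e, is more negative than that at the transition state of the difluoromethyl member, -0.03 e. Where the step ends, the reaction energy in electronic energy between the separate, relaxed molecules of the two sides at ωB97M-V/def2-TZVP//B3LYP-D3(BJ)/def2-SVP in the gas phase for the trifluoromethoxy member, -73.7 kcal/mol, and that for the difluoromethyl member, -73.0 kcal/mol, are about the same. The method behind the geometries has its own pair of barriers: the barrier in electronic energy above the separated molecules at B3LYP-D3(BJ)/def2-SVP in the gas phase for the difluoromethyl member, 13.7 kcal/mol, is higher than that for the trifluoromethoxy member, 12.3 kcal/mol.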